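`c1cc([C@@H:2]([F:5])[CH2:9][SiH3:3])ccn1>>[F:5][SiH3:3].c1cc([CH:2]=[CH2:9])ccn1`

`Fc1ccccc1[C@@H:2]([F:5])[CH2:9][SiH3:3]>>Fc1ccccc1[CH:2]=[CH2:9].[F:5][SiH3:3]`

One class holds both reactions shown: taken from left to right as drawn, either one is a four-centre beta-elimination of a 2-substituted ethylsilane.

Same core in both reactions: a two-carbon chain on the left-hand side, with F5 on C2 and the silyl group, Si3 with its three hydrogens, on C9. C2 and C9 are joined by a single bond there. Each left-hand side is one molecule, each right-hand side two molecules. In the 4-pyridyl member the left-hand side is the fluoroethylsilane carrying a pyridine ring on C2, and the right-hand side is fluorosilane plus the alkene carrying that ring on C2. In the 2-fluorophenyl member the left-hand side is the fluoroethylsilane carrying a fluorinated benzene ring on C2, and the right-hand side is fluorosilane plus the alkene carrying that ring on C2. The bond changes are the same for both members: Si3-F5 forms and C9-C2 rises to a double bond, while Si3-C9 and C2-F5 break. The changed group is the ring on C2: 4-pyridyl in one member, 2-fluorophenyl in the other. On both sides of each reaction it sits directly on C2, an atom whose bonds change. The ring nitrogen of the 4-pyridyl group stands opposite the ring carbon bound to C2. The ring fluorine of the 2-fluorophenyl group stands on the ring carbon next to that attachment carbon, and it is a different atom from F5.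

Right-hand side less left-hand side, taken between the separate, relaxed molecules of the two sides: that is either member's reaction energy; structures are not part of the comparison: reactants and products are the gas-phase ones in both media; lower means further towards the negative; at 1.0 kcal/mol or less apart, two reaction energies are too close to call; the reaction energies compared are electronic ones, from the single level B3LYP-D3(BJ)/def2-SVP.

The 4-pyridyl member's reaction energy in the gas phase amounts to -9.7 kcal/mol, the 2-fluorophenyl member's to -8.5 kcal/mol; the difference comes to 1.2 kcal/mol, and the lower value belongs to the 4-pyridyl member.

In a conductor-like polarizable continuum model of acetonitrile the reaction energy of the 4-pyridyl member is -10.1 kcal/mol and that of the 2-fluorophenyl member -9.2 kcal/mol, 0.9 kcal/mol from each other: no lower member is named.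

Subtracting the 4-pyridyl member's reaction energy from the 2-fluorophenyl member's gives the energy of a formal exchange: the 2-fluorophenyl member's reaction forwards, the 4-pyridyl member's backwards.

The shifts from the gas phase to the conductor-like model of acetonitrile are -0.4 kcal/mol (the 4-pyridyl member) and -0.7 kcal/mol (the 2-fluorophenyl member); the difference between the two changes by 0.3 kcal/mol, from +1.2 kcal/mol to +0.9 kcal/mol.

For this class the count runs over 104 pairs, which draw on 88 reactions: this change of medium shifts a reaction energy by 0.4 kcal/mol and the difference within a pair by 0.3 kcal/mol, median sizes; in eight pairs out of ten the difference changes by at most 0.8 kcal/mol; of 73 pairs with a lower member in the gas phase, that member is still the lower in the conductor-like model of acetonitrile in 71, the other one in none, and the call is too close in 2; that count includes this pair.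

If a further pair from the class is to be judged, the difference in the gas phase is kept as the estimate in the conductor-like model of acetonitrile, with 0.8 kcal/mol either way covering eight cases out of ten; of the 73 ranked pairs the ranking survives in 71; for a single reaction energy the median shift is 0.4 kcal/mol, above the difference's 0.3 kcal/mol yet under two times that; the 0.8 kcal/mol reflects how the differences scatter, not how accurate the continuum model is.

Held against that rule, this pair's difference changes by 0.3 kcal/mol, within the rule's 0.8 kcal/mol; in the gas phase the lower reaction energy belongs to the 4-pyridyl member; in the conductor-like model of acetonitrile the call is too close.

How often such an estimate holds was counted on some computed cases of the class; for further cases it may hold less often.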